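`CC[C:2](C)=[N+:1]=[N-:8].CC(=O)O[CH:6]=[CH2:5]`

Five atoms make up the ring in which everything happens: C2, N1 and N8 from the diazo compound `CC[C:2](C)=[N+:1]=[N-:8]`, and C5 and C6 from the vinyl ester `CC(=O)O[CH:6]=[CH2:5]`. In the first molecule C2 carries an ethyl and a methyl group and is doubly bonded to N1, which bears the formal positive charge; N8 at the end bears the negative one. In the second, C5 is the methylene end of the double bond and C6 carries the acetoxy group.

What has to happen to reach `CC[C@@:2]1(C)[N:1]=[N:8][C@H:6](OC(C)=O)[CH2:5]1`? C2-C5 forms and N8-C6 forms, and with these two new bonds the ring closes. Inside each partner the drawn structures change as well. C2-N1 drops to a single bond, and C5-C6 drops to a single bond. The formal charges on the two nitrogen atoms are gone in the product, where N1 and N8 are joined by a double bond.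

Several things are open. Does the ring close in one go, or is there a halt on the way? Where on the path does the energy reach its top, and how high is that top? How do the two new bonds stand at chosen points of the path?

On the course as a whole, the path has a single stage.

To follow that course, some conventions are needed. Throughout, bond orders are Wiberg bond orders in the IAO basis and charges are IAO charges. Also, energies are given in electronic energy at B3LYP-D3(BJ)/def2-SVP in the gas phase, unless something else is named, and a barrier is counted from the complex of the two partners.

Look now at the two gaps that must close, from C2 across to C5 and from N8 across to C6, near the reactant end. In the calculation, at 3% of the stretch of the path in which the bonds change the electronic energy at B3LYP-D3(BJ)/def2-SVP in the gas phase is 5.6 kcal/mol above the complex of the two partners, with C2-C5 at 2.67 Å (bond order 0.06), N8-C6 at 2.68 Å (0.05).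

Where is the top of the path? According to the computed profile, the transition state lies at 41% of the stretch of the path in which the bonds change. By another measure, judged by how far the bond changes have come, the transition state is early.

How high is it? The saddle point stands for a barrier in electronic energy above the complex of the two partners at B3LYP-D3(BJ)/def2-SVP in the gas phase that comes to 13.9 kcal/mol. A second energy on the same geometry yields a barrier in electronic energy above the complex of the two partners at ωB97M-V/def2-TZVP//B3LYP-D3(BJ)/def2-SVP in the gas phase that comes to 15.5 kcal/mol.

When does each new bond pass the midpoint of its own change? For the carbon-carbon bond, C2-C5 reaches half of its change at 49% of the stretch of the path in which the bonds change. For the nitrogen-carbon bond, N8-C6 reaches half of its change at 56% of that stretch.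

The next thing to look at is the same pair of contacts on the product side of the saddle point, with their lengths and bond orders beside the energy. There, at 50% of the stretch of the path in which the bonds change the electronic energy at B3LYP-D3(BJ)/def2-SVP in the gas phase is 12.5 kcal/mol above the complex of the two partners, with C2-C5 at 2.11 Å (bond order 0.50), N8-C6 at 2.20 Å (0.39).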